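`CC(=O)[C@@H:8]1[CH:7]=[CH:6][CH2:9][S@:1](=O)[O:4]1`

C9-S1 and C8-O4 are the two bonds that have to break in `CC(=O)[C@@H:8]1[CH:7]=[CH:6][CH2:9][S@:1](=O)[O:4]1>>CC(=O)/[CH:8]=[CH:7]/[CH:6]=[CH2:9].O=[S:1]=[O:4]`.

The step drawn here, read from left to right, is a retro-hetero-Diels-Alder loss of sulfur dioxide from a sultine to a diene.

What stands on the left? One molecule, with a six-membered ring made of S1, O4, C8, C7, C6 and C9. S1 is bonded to O4 and C9 in the ring and carries a second oxygen outside it, drawn double. C8 bears one hydrogen and an acetyl group. C7 and C6 share a carbon-carbon double bond, and C9 is a methylene group.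

What stands on the right? Two molecules. One is sulfur dioxide, in which S1 keeps both of its oxygens, O4 among them. The other is the diene, an open chain running C8, C7, C6, C9.

Which bonds are new? No bond joins two atoms that were apart on the left. C9-C6 rises to a double bond. C7-C8 rises to a double bond, drawn trans. O4-S1 rises to a double bond. C6-C7 drops to a single bond.

What becomes of the stereocentres? C8 and S1 are both drawn as stereocentres on the left, and neither is one on the right.

Each reaction energy is taken between the separate, relaxed molecules of the two sides; both levels are run on one set of geometries, from B3LYP-D3(BJ)/def2-SVP; the comparison is of electronic energies in the gas phase.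

For this step the calculation gives a reaction energy of 8.7 kcal/mol at M06-2X/def2-TZVP and of 6.5 kcal/mol at ωB97M-V/def2-TZVP: the reaction energy shifts by -2.2 kcal/mol.

Within the class, over 326 counted steps, shifts run from -2.5 kcal/mol to -1.1 kcal/mol in eight cases of ten, with a median of -2.0 kcal/mol; among those counted, this step lies inside that span.

With a further step of this class in hand, take 2.0 kcal/mol off its reaction energy at M06-2X/def2-TZVP to estimate the one at ωB97M-V/def2-TZVP, give or take 0.9 kcal/mol, as far as that span reaches from the median; that margin is on the change of level alone.

Applied to this step, the rule turns 8.7 kcal/mol into 6.7 kcal/mol (less 2.0 kcal/mol); the calculation at ωB97M-V/def2-TZVP has 6.5 kcal/mol; 0.2 kcal/mol apart, inside the margin.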